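`C[CH:3]=[N+:8]=[N-:2].CN(c1ccccc1)[C:7]#[N:6]>>CN(c1ccccc1)[C:7]1=[N:6][N:2]=[N:8][C@H:3]1C`

`[CH2:3]=[N+:8]=[N-:2].CN(c1ccccc1)[C:7]#[N:6]>>CN(c1ccccc1)[C:7]1=[N:6][N:2]=[N:8][CH2:3]1`

The two reactions shown share their class: either one, taken from left to right as drawn, is a 1,3-dipolar cycloaddition of a diazo compound to a cyano group.

Both the methyl member and the hydrogen member take the same partner on the left-hand side: a cyano group, C7 triply bonded to N6, with C7 attached to a nitrogen that bears a methyl group and a phenyl ring. Beside it stands a diazo compound, the chain C3, N8, N2, with C3 doubly bonded to N8, N8 doubly bonded to N2, a formal positive charge on N8 and a formal negative charge on N2. On the right-hand side of each reaction stands one molecule, a five-membered ring of C3, C7, N6, N2 and N8, free of formal charges. Two bonds are new there: C3-C7 and N2-N6 form. C3-N8 drops to a single bond, and C7-N6, triple on the left-hand side, is a double bond on the right-hand side. No link between two atoms of the left-hand side is gone. The one group that changes sits on C3, an atom whose bonds change: in the methyl member C3 carries a methyl group and a hydrogen atom, in the hydrogen member two hydrogen atoms. On the right-hand side that group remains on C3, the ring atom bonded to C7 and N8.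

Two reaction energies within 1.0 kcal/mol of each other are too close to call; otherwise the more negative one is named as the lower; what is compared throughout is the electronic reaction energy in the gas phase; the four numbers rest on the structures optimised at B3LYP-D3(BJ)/def2-SVP; a reaction energy is, for both members, the difference between the separate, relaxed molecules of the two sides, left-hand side subtracted from right-hand side.

For the reaction energy at M06-2X/def2-TZVP the calculation returns -21.8 kcal/mol for the methyl member and -19.8 kcal/mol for the hydrogen member: a difference of 2.0 kcal/mol, and the methyl member lies lower.

The methyl member has a reaction energy of -27.1 kcal/mol at ωB97M-V/def2-TZVP, the hydrogen member one of -24.5 kcal/mol: a difference of 2.6 kcal/mol, and the methyl member lies lower.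

The difference, the hydrogen member's reaction energy less the methyl member's, is itself a reaction energy: that of a formal exchange, the hydrogen member's reaction run forwards and the methyl member's run backwards.

The step from M06-2X/def2-TZVP to ωB97M-V/def2-TZVP changes the reaction energy of the methyl member by -5.3 kcal/mol and that of the hydrogen member by -4.7 kcal/mol; with its sign, the difference is +2.0 kcal/mol before and +2.6 kcal/mol after the change, 0.6 kcal/mol apart.

For this class the count runs over 50 pairs, which draw on 40 reactions: this change of level shifts a reaction energy by 4.2 kcal/mol and the difference within a pair by 0.4 kcal/mol, median sizes; in eight pairs out of ten the difference changes by at most 0.7 kcal/mol; of 40 pairs with a lower member at M06-2X/def2-TZVP, that member is still the lower at ωB97M-V/def2-TZVP in 36, the other one in none, and the call is too close in 4; this pair was itself counted for the class.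

If a further pair from the class is to be judged, estimate the difference at ωB97M-V/def2-TZVP by the one at M06-2X/def2-TZVP; eight times out of ten the two lie within 0.7 kcal/mol; the lower member stays the lower in 36 of 40 pairs that can be ranked; for a single reaction energy the median shift is 4.2 kcal/mol: at least twice a difference's 0.4 kcal/mol; what is measured is the change of level, not the error of either level.

This pair: a change of 0.6 kcal/mol in the difference, within the 0.7 kcal/mol that covers eight pairs in ten; at M06-2X/def2-TZVP as at ωB97M-V/def2-TZVP, the lower reaction energy belongs to the methyl member.

How often such an estimate holds was counted on some computed cases of the class; for further cases it may hold less often.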